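The task is to set out the two ways in which the sulfine `C/[C:3](C1OCCO1)=[S+:5]\[O-:8]` can add across the alkyne `OC[C:6]#[CH:2]` and to compare them. Which alkyne carbon bonds to C3, and what goes with the barrier of each orientation?

Start from the drawing. In the sulfine, C3 carries a methyl group and a dioxolane ring and is double-bonded to S5. S5 is bonded to O8, with a formal positive charge on S5 and a formal negative charge on O8. In the alkyne, C6 carries the hydroxymethyl group and C2 carries a hydrogen. The three atoms C3, S5 and O8 take up the two alkyne carbons and a ring of five atoms closes; two bonds form, one to C3 and one to O8. The alkyne can enter in two orientations.

In one orientation, C3-C6 and O8-C2 form and the product is `C[C@:3]1(C2OCCO2)[S:5][O:8][CH:2]=[C:6]1CO`, with the hydroxymethyl group on the ring carbon next to C3. This is the substituted carbon at carbon path. The substituted carbon at carbon path: this sulfine has two forms, and this step starts from the one with the larger group on carbon across from the oxygen; its barrier and reaction energy count from that form alone. In the other orientation, C3-C2 and O8-C6 form and the product is `C[C@:3]1(C2OCCO2)[CH:2]=[C:6](CO)[O:8][S:5]1`, with the hydroxymethyl group on the ring carbon next to O8. This is the substituted carbon at oxygen path. The substituted carbon at oxygen path: this sulfine has two forms, and this step starts from the one with the larger group on carbon across from the oxygen; its barrier and reaction energy count from that form alone. In both products C3-S5 drops to a single bond, and the triple bond between C2 and C6 is drawn double.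

Three things are open. How far have the new bonds come at each transition state? How high is each barrier? Which quantity at the transition state goes with the barrier?

In both paths the reacting atoms form a ring of five atoms at the transition state. As a convention for this answer, bond orders are Wiberg bond orders in the IAO basis and charges are IAO charges, at B3LYP-D3(BJ)/def2-SVP.

Take the path that joins C6 to C3. The optimised saddle point there has 2.25 Å for C3-C6 and 2.13 Å for O8-C2 at the transition state of the substituted carbon at carbon path. Now take the path that joins C2 to C3. Its saddle point has 2.06 Å for C3-C2 and 2.36 Å for O8-C6 at the transition state of the substituted carbon at oxygen path. Of this pair of bonds, C3-C2 is further along than O8-C6 at the transition state of the substituted carbon at oxygen path. For the place of these saddle points, the transition state is early in both paths.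

Next come the energies of these two saddle points. Unless the sentence names something else, read every energy as electronic energy at ωB97M-V/def2-TZVP on geometries from B3LYP-D3(BJ)/def2-SVP in the gas phase and every barrier as measured from the separated molecules. In the calculation, from the substituted carbon at carbon path to the substituted carbon at oxygen path the barrier in electronic energy above the separated molecules at ωB97M-V/def2-TZVP//B3LYP-D3(BJ)/def2-SVP in the gas phase goes down by 5.8 kcal/mol, from 23.9 kcal/mol to 18.1 kcal/mol. With these two barriers in place, the substituted carbon at oxygen path is favoured over the substituted carbon at carbon path, of the paths computed. Read beside them, the barrier in electronic energy above the separated molecules at B3LYP-D3(BJ)/def2-SVP in the gas phase on the substituted carbon at carbon path, 11.5 kcal/mol, is higher than that on the substituted carbon at oxygen path, 5.3 kcal/mol. For the two products, the reaction energy in electronic energy between the separate, relaxed molecules of the two sides at ωB97M-V/def2-TZVP//B3LYP-D3(BJ)/def2-SVP in the gas phase on the substituted carbon at carbon path, -55.9 kcal/mol, and that on the substituted carbon at oxygen path, -55.0 kcal/mol, are about the same.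

What remains is the charge on each reacting atom at the two saddle points. C3 shows a charge of -0.14 e on C3 at the transition state of the substituted carbon at carbon path and a charge of -0.12 e on C3 at the transition state of the substituted carbon at oxygen path. The alkyne carbon heading for C3 shows a charge of -0.09 e on C6 at the transition state of the substituted carbon at carbon path and a charge of -0.24 e on C2 at the transition state of the substituted carbon at oxygen path. The alkyne carbon heading for O8 shows a charge of -0.12 e on C2 at the transition state of the substituted carbon at carbon path and a charge of 0.04 e on C6 at the transition state of the substituted carbon at oxygen path. At O8 itself, the charge on O8 at the transition state of the substituted carbon at oxygen path, -0.74 e, is more negative than that at the transition state of the substituted carbon at carbon path, -0.69 e. Does the charge on O8 go along with the barrier in this pair?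

In this pair the lower barrier in electronic energy above the separated molecules at ωB97M-V/def2-TZVP//B3LYP-D3(BJ)/def2-SVP in the gas phase goes with the more negative charge on O8 at the transition state.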